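Which bonds are new, and which are altered, in the step `C[CH:4]=[N+:7]=[N-:9].Clc1cccc(C[C:1]#[CH:3])c1>>C[C@@H:4]1[N:7]=[N:9][CH:3]=[C:1]1Cc1cccc(Cl)c1`?

C4 carries a methyl group and one hydrogen and is bonded to N7, the central nitrogen of the diazo group, which has a formal positive charge; N9, the terminal nitrogen, has a formal negative charge. In the other molecule, C3 is the alkyne end that carries a hydrogen, and C1 carries a methylene group linking it to a benzene ring with a chlorine in the meta position. As drawn, from left to right, this step is a 1,3-dipolar cycloaddition of a diazo compound to an alkyne.

The left side holds two separate molecules, the diazo compound `C[CH:4]=[N+:7]=[N-:9]` and the terminal alkyne `[CH:3]#[C:1]Cc1cccc(Cl)c1`. The right side holds one molecule, `C[C@@H:4]1[N:7]=[N:9][CH:3]=[C:1]1Cc1cccc(Cl)c1`, with a ring of five atoms in which two nitrogens stand next to each other. Two bonds form. C4-C1 is a new bond between the diazo carbon and the alkyne carbon with the methylene group, and N9-C3 is a new bond between the terminal nitrogen and the alkyne carbon with the hydrogen. C4-N7 drops to a single bond. C1-C3, triple in the alkyne, is a double bond in the product. The formal charges on N7 and N9 are absent from the product. C4 bears four different groups there, namely methyl, hydrogen, N7 and C1, and is drawn with one defined configuration.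

Only the level of the energy changes: the geometries are those of B3LYP-D3(BJ)/def2-SVP; all energies are electronic energies in the gas phase; reaction energies are differences between the separate, relaxed molecules of the two sides. At B3LYP-D3(BJ)/def2-SVP this step's reaction energy is -57.0 kcal/mol; at ωB97M-V/def2-TZVP it is -59.4 kcal/mol; the shift is -2.4 kcal/mol. Among the 479 steps counted for this class, the same change of level shifts the reaction energy by -2.4 kcal/mol in the median, by -4.2 kcal/mol to -0.6 kcal/mol in eight of ten; this step is among those counted and lies inside that span. For a further step of this class, take 2.4 kcal/mol off its reaction energy at B3LYP-D3(BJ)/def2-SVP to estimate the one at ωB97M-V/def2-TZVP, with a margin of 1.8 kcal/mol, that span's farthest reach from its median; such a margin covers the move from one level to the other and says nothing of the error left at the second. On this step -57.0 kcal/mol less 2.4 kcal/mol gives -59.4 kcal/mol, which is the value computed at ωB97M-V/def2-TZVP to the tenth.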